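A first thought comes from the drawing alone: `c1nc[c:6]([Cl:4])nc1[C@H]1C2CCN(C1)CC2.c1cc[c:9]([O-:7])cc1>>[Cl-:4].[c:9]1(ccccc1)[O:7][c:6]1nc(cnc1)[C@H]1C2CCN(C1)CC2`

In kind, the step is an attack of an anion at a halogen-bearing aromatic carbon.

The substrate has a ring of six atoms, two of them nitrogen, with chlorine on C6 and a saturated bicyclic amine group on another ring carbon. The phenoxide brings O7, bonded to C9. In the product O7 is bonded to both C6 and C9, and chloride stands alone. C6-O7 forms and Cl4-C6 breaks.

How easy should this attack be? The forecaster reasoned that C6 would be strongly activated, with a ring nitrogen directly beside it. It reasoned, mistakenly, that the second ring nitrogen should help to carry the incoming negative charge; that nitrogen is meta to C6 and stabilizes the charge only inductively. The forecaster judged that the bicyclic amine group would be too remote from C6 to have much electronic effect.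

What should the barrier then be? The forecaster thought phenoxide a delocalized and fairly weak nucleophile. It reasoned that phenoxide must give up some internal charge stabilization to attack. The forecaster assumed that the two partners would be bound to each other in the gas phase, and it reasoned that this binding would keep the barrier from being submerged. It expected a small entropic cost as the partners tighten.

What should the two changing bonds look like? The forecaster expected C6-O7 at the saddle to be clearly longer than its final length. It expected Cl4-C6 to be stretched, with substantial but incomplete cleavage.

How high is the barrier in the calculation? The origin of both energies and geometries is OrbMol v2, a neural network potential. Barriers count from the partners' complex, as gas-phase free energy (Grimme's treatment of low modes, 1 atm and 298 K). The step carries a reaction energy of -26.6 kcal/mol, from start to end of the path, with the products together as one complex. For the climb itself the computation returns a barrier of 9.9 kcal/mol. The blind guess of 17.0 kcal/mol for the barrier lay 7.1 kcal/mol too high. The start is one located arrangement of the partners, in one conformer, which need not be the lowest.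

Where does the charge stand at the saddle point? The charges and the Wiberg bond orders are those of GFN2-xTB. The phenoxide has given up electron density at the saddle point, and the substrate has taken up electron density at the transition state.

How far have the bonds changed there? The optimised structure shows C6-O7 with a bond order of 0.46 at the saddle point, beside Cl4-C6 with a bond order of 0.87. The phenoxide part holds C9-O7 with a bond order of 1.21.

What are the distances at the oxygen? The saddle point shows C6-O7 measuring 1.81 Å at the saddle point. The guess of 1.85 Å for C6-O7 ended up 0.04 Å too long. The product has a C6-O7 distance of 1.37 Å at the path's product end.

And at the chlorine? The reactant has a Cl4-C6 length of 1.74 Å in the path's first minimum. The saddle point shows a Cl4-C6 distance of 1.80 Å in the transition structure. The forecast of 2.12 Å for Cl4-C6 was 0.32 Å too long. The potential imitates ωB97M-V/def2-TZVPD. One shift fitted to DFT on similar steps lowered the energy of the saddle point by three tenths of a kcal/mol.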